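`C[S@:3](=[O:5])[C:8]1(c2cccnc2)CCC[CH2:9]1>>C[S:3][OH:5].c1cncc([C:8]2=[CH:9]CCC2)c1`

`CN(C)C(=O)[C:8]1([S@@:3](C)=[O:5])CCC[CH2:9]1>>CN(C)C(=O)[C:8]1=[CH:9]CCC1.C[S:3][OH:5]`

Taken from left to right as drawn, each of the two reactions is a sulfoxide syn elimination.

The single change sits on C8: the 3-pyridyl member carries a 3-pyridyl group there, and the dimethylcarbamoyl member carries a dimethylcarbamoyl group, attached through its carbonyl carbon. That group stands directly on an atom whose bonds change, on the left-hand side and on the right-hand side alike, and C9 is its neighbour. Each left-hand side is one molecule built on a five-membered carbon ring. C8 of that ring also bears a sulfinyl group: S3, double-bonded to O5 and carrying a methyl group. C9 is the ring carbon next to C8, and it holds H9. Each right-hand side is two separate molecules. One is the ring, still bearing the changed group on C8. The other is a small sulfur compound: a methyl group on S3, S3 bonded to O5, and O5 bonded to the former H9. H9-O5 is the new bond on the right-hand side. H9-C9 is lost, and C8-S3 is lost. C9-C8 rises to a double bond, and S3-O5 drops to a single bond.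

Lower means more negative or less positive, and a lower member is named only where the two differ by more than 1.0 kcal/mol; one definition serves both members: right-hand side less left-hand side, taken between the separate, relaxed molecules of the two sides; the level B3LYP-D3(BJ)/def2-SVP and electronic energy are common to the four reaction energies; the structures of reactants and products were optimised once, in the gas phase, and both media use them. In the gas phase the 3-pyridyl member shows a reaction energy of 9.5 kcal/mol, the dimethylcarbamoyl member one of 13.1 kcal/mol: a difference of 3.6 kcal/mol, and the 3-pyridyl member lies lower. The reaction energies in a conductor-like polarizable continuum model of acetonitrile are 9.5 kcal/mol (the 3-pyridyl member) and 11.0 kcal/mol (the dimethylcarbamoyl member): the 3-pyridyl member is lower in reaction energy by 1.5 kcal/mol. Subtracting the 3-pyridyl member's reaction energy from the dimethylcarbamoyl member's gives the energy of a formal exchange: the dimethylcarbamoyl member's reaction forwards, the 3-pyridyl member's backwards. Between the gas phase and the conductor-like model of acetonitrile the shifts in reaction energy are 0.0 kcal/mol for the 3-pyridyl member, -2.1 kcal/mol for the dimethylcarbamoyl member; that takes the difference from +3.6 kcal/mol to +1.5 kcal/mol: a change of 2.1 kcal/mol. From 76 reactions of this class 80 pairs were formed and counted: the median sizes are 0.8 kcal/mol for the shift of a reaction energy and 0.9 kcal/mol for the change of a difference; in eight pairs out of ten the change stays at 1.9 kcal/mol or less; for the 46 pairs that can be ranked in the gas phase, the ranking in the conductor-like model of acetonitrile is the same in 37, reversed in none and too close to call in 9; this pair is one of the pairs counted for the class. If a further pair from the class is to be judged, carry the difference in the gas phase over unchanged; eight times out of ten the difference in the conductor-like model of acetonitrile lies within 1.9 kcal/mol of that; the ranking is kept in 37 of 46 ranked pairs; here the difference is no steadier than a single reaction energy, whose median shift is 0.8 kcal/mol against 0.9 kcal/mol; the counts compare one setting with the other and give no verdict on the continuum model. Carried over unchanged, this pair's difference would be off by 2.1 kcal/mol, outside the 1.9 kcal/mol allowed; the 3-pyridyl member stays the lower member, in the gas phase and in the conductor-like model of acetonitrile.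

How often such an estimate holds was counted on some computed cases of the class; for further cases it may hold less often.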